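`c1ccc([CH:8]=[N+:9]=[N-:6])cc1.C[C:7]#[C:4]C(F)(F)F`

We have two bonds to make, C8-C4 and N6-C7, and the step on the board is `c1ccc([CH:8]=[N+:9]=[N-:6])cc1.C[C:7]#[C:4]C(F)(F)F>>C[C:7]1=[C:4](C(F)(F)F)[C@H:8](c2ccccc2)[N:9]=[N:6]1`. C8 carries the phenyl ring, C4 the trifluoromethyl group and C7 the methyl group, all of which we can read straight from the drawing. On the side of what gets lost, C8-N9 drops to a single bond. C4-C7 is a triple bond on the left and a double bond in the product. As drawn, from left to right, this step is a 1,3-dipolar cycloaddition of a diazo compound to an alkyne. At the saddle point the reacting atoms form a ring of five atoms: C8, N9, N6, C7 and C4.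

We locate that saddle point, and the minima on both sides, at B3LYP-D3(BJ)/def2-SVP, and that level is the geometry's own. Every other level on the board is a single point on those structures. Two questions stand in front of us. How high is the barrier at the geometry's own level? And what does each of the other levels give for the same step? What follows is electronic energy at B3LYP-D3(BJ)/def2-SVP in the gas phase, with each barrier counted from the separated molecules, wherever nothing else is named.

Our reference, as the calculation gives it, is an 8.4 kcal/mol barrier in electronic energy above the separated molecules at B3LYP-D3(BJ)/def2-SVP in the gas phase. Now the single points, one name after another. Beside the reference we write a 15.2 kcal/mol barrier in electronic energy above the separated molecules at B3LYP/6-31G(d)//B3LYP-D3(BJ)/def2-SVP in the gas phase. Next on the board comes an 8.3 kcal/mol barrier in electronic energy above the separated molecules at PBE0-D3(BJ)/def2-SVP//B3LYP-D3(BJ)/def2-SVP in the gas phase. Then we write an 11.4 kcal/mol barrier in electronic energy above the separated molecules at M06-2X/6-311+G(d,p)//B3LYP-D3(BJ)/def2-SVP in the gas phase. Behind that stands a 15.3 kcal/mol barrier in electronic energy above the separated molecules at ωB97X-D/def2-TZVP//B3LYP-D3(BJ)/def2-SVP in the gas phase. Our last barrier is a 12.2 kcal/mol barrier in electronic energy above the separated molecules at ωB97M-V/def2-TZVP//B3LYP-D3(BJ)/def2-SVP in the gas phase.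

Now the reaction energies, in the same order of names. The computed reference here is a -52.1 kcal/mol reaction energy in electronic energy between the separate, relaxed molecules of the two sides at B3LYP-D3(BJ)/def2-SVP in the gas phase. Beside it we write a -47.5 kcal/mol reaction energy in electronic energy between the separate, relaxed molecules of the two sides at B3LYP/6-31G(d)//B3LYP-D3(BJ)/def2-SVP in the gas phase. The next entry is a -60.3 kcal/mol reaction energy in electronic energy between the separate, relaxed molecules of the two sides at PBE0-D3(BJ)/def2-SVP//B3LYP-D3(BJ)/def2-SVP in the gas phase. Then comes a -53.4 kcal/mol reaction energy in electronic energy between the separate, relaxed molecules of the two sides at M06-2X/6-311+G(d,p)//B3LYP-D3(BJ)/def2-SVP in the gas phase. After that we have a -53.2 kcal/mol reaction energy in electronic energy between the separate, relaxed molecules of the two sides at ωB97X-D/def2-TZVP//B3LYP-D3(BJ)/def2-SVP in the gas phase. This round ends with a -56.0 kcal/mol reaction energy in electronic energy between the separate, relaxed molecules of the two sides at ωB97M-V/def2-TZVP//B3LYP-D3(BJ)/def2-SVP in the gas phase.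

Back to the barriers, then, and we ask how far each one stands from our reference, taking the levels in the order we used above. To begin, from B3LYP-D3(BJ)/def2-SVP to B3LYP/6-31G(d)//B3LYP-D3(BJ)/def2-SVP the barrier, counted from the separated molecules, rises by 6.8 kcal/mol; both barriers are in electronic energy in the gas phase. Next, from B3LYP-D3(BJ)/def2-SVP to PBE0-D3(BJ)/def2-SVP//B3LYP-D3(BJ)/def2-SVP the barrier, counted from the separated molecules, moves by 0.1 kcal/mol: the two values count as about the same; both barriers are in electronic energy in the gas phase. Then, from B3LYP-D3(BJ)/def2-SVP to M06-2X/6-311+G(d,p)//B3LYP-D3(BJ)/def2-SVP the barrier, counted from the separated molecules, rises by 3.0 kcal/mol; both barriers are in electronic energy in the gas phase. For the next entry on the board, from B3LYP-D3(BJ)/def2-SVP to ωB97X-D/def2-TZVP//B3LYP-D3(BJ)/def2-SVP the barrier, counted from the separated molecules, rises by 6.9 kcal/mol; both barriers are in electronic energy in the gas phase. Lastly, from B3LYP-D3(BJ)/def2-SVP to ωB97M-V/def2-TZVP//B3LYP-D3(BJ)/def2-SVP the barrier, counted from the separated molecules, rises by 3.8 kcal/mol; both barriers are in electronic energy in the gas phase.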